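The bonds to be made and broken are read from the labelled reaction: `O=[C:7]=[CH:3]Br.N#Cc1cccc([CH:2]=[O:1])c1>>N#Cc1cccc([C@@H:2]2[C@@H:3](Br)[C:7](=O)[O:1]2)c1`. The step drawn here, read from left to right, is a [2+2] cycloaddition of a ketene with a carbonyl compound to a beta-lactone. The left side holds two molecules. One, `O=[C:7]=[CH:3]Br`, is bromoketene: its central carbon C7 is double-bonded to an oxygen atom and to C3, and C3 carries the bromine atom and one hydrogen. The other, `N#Cc1cccc([CH:2]=[O:1])c1`, is meta-cyanobenzaldehyde: its formyl carbon C2 is double-bonded to O1 and attached to a benzene ring, which has the cyano group in the meta position. The right side holds one molecule, `N#Cc1cccc([C@H:2]2[O:1][C:7](=O)[C@@H:3]2Br)c1`. Two bonds form: C3-C2 joins the bromine-bearing carbon of the ketene to the formyl carbon of the aldehyde, and C7-O1 joins the central ketene carbon to the aldehyde oxygen. C3-C7 drops to a single bond, and C2-O1 drops to a single bond; no bond of the left side is gone entirely. These four bonds make up a ring of four atoms, in which O1 and C3 are each bound to C2 and to C7. C7 is the carbonyl carbon of the lactone, with its oxygen outside the ring. C2 bears the cyanophenyl group and C3 the bromine atom, each beside one hydrogen, and these two ring carbons are stereocentres, drawn with a defined configuration. Throughout this class two molecules become one; the geometries, the harmonic frequencies and the energies all come from one level, B3LYP-D3(BJ)/def2-SVP in the gas phase; a reaction energy here is the product side's energy less the reactant side's, taken between the separate, relaxed molecules of the two sides; free energies are for ideal gases at 298.15 K, each species at 1 atm. For this step the calculation gives a reaction energy of -31.7 kcal/mol in electronic energy and of -14.9 kcal/mol in free energy: its correction is +16.8 kcal/mol. The entropy term alone comes to +13.5 kcal/mol: the product is one molecule where two moved and turned freely, and that motion is now vibration; beside the entropy term stands +3.3 kcal/mol of zero-point energy and thermal enthalpy. For the 22,021 computed steps of whatever class in which two molecules become one, the largest with 28 non-hydrogen atoms, the corrections have their median at +18.1 kcal/mol; +16.1 kcal/mol to +19.7 kcal/mol holds four in five; where no class is known, add 18.1 kcal/mol to the electronic reaction energy and keep a margin of 2.0 kcal/mol. That count is mostly of cycloadditions, though, and a whole class of any kind can lie outside its margin, often at about 15 kcal/mol. In this one class 383 steps are counted: median correction +18.2 kcal/mol, four fifths of them between +17.1 kcal/mol and +19.0 kcal/mol; the step told here stands under that range. On a further step of the class the estimate of the reaction energy in free energy is its electronic reaction energy plus 18.2 kcal/mol, give or take 1.1 kcal/mol, as far as that range reaches from the median; such a margin covers the correction alone and says nothing of how accurate either reaction energy is. Here the rule by the count of molecules yields -13.6 kcal/mol and the calculation -14.9 kcal/mol: a gap of 1.3 kcal/mol, inside that rule's margin of 2.0 kcal/mol. By the class's median, -31.7 kcal/mol plus 18.2 kcal/mol, the estimate for this step is -13.5 kcal/mol: a gap of 1.4 kcal/mol to the computed -14.9 kcal/mol, outside the class's margin of 1.1 kcal/mol; on this step the rule by the count of molecules is the closer of the two.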